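Student: Which bonds have to be made and broken in `Br[C:4]#[N+:2][O-:1].CO[C:8]1=[CH:3]CCC1=O>>CO[C@:8]12C(=O)CC[C@H:3]1[C:4](Br)=[N:2][O:1]2`, and how far does the barrier depend on the kind of calculation?

Tutor: Two bonds have to be made, C4-C3 and O1-C8, between atoms that are apart in the reactants; C4-N2 drops to a double bond and C3-C8 drops to a single bond, with both pairs of atoms staying joined. As drawn, from left to right, this step is a 1,3-dipolar cycloaddition of a nitrile oxide to an alkene. Let us take the two molecules in turn. The nitrile oxide `[O-:1][N+:2]#[C:4]Br` is an unbranched chain of bromine, C4, N2 and O1. C4 carries the bromine and is triply bonded to N2, while N2 carries a formal positive charge and O1 a formal negative one. The alkene `CO[C:8]1=[CH:3]CCC1=O` is a ring of five carbons: C8, C3, two methylene groups and a ketone carbon. Its double bond joins C3 and C8, and these two carbons carry different groups. C8 bears a methoxy group and is bonded to the ketone carbon, whereas C3 bears one hydrogen and is bonded to a ring methylene. As drawn, the carbon end of the nitrile oxide, C4, joins C3, and its oxygen end, O1, joins C8. The product `CO[C@@:8]12[O:1][N:2]=[C:4](Br)[C@@H:3]1CCC2=O` has a new ring through O1, N2, C4, C3 and C8, fused to the carbon ring along C3-C8. In it C8 now bears O1 beside its methoxy group, C3 bears C4 beside its hydrogen, C4 keeps its bromine, and N2 and O1 are neutral as drawn.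

Barriers from the complex of the two partners, in electronic energy, in the gas phase, on geometries optimised at B3LYP-D3(BJ)/def2-SVP. From the separated molecules this step's barrier at B3LYP-D3(BJ)/def2-SVP reads 1.4 kcal/mol; they first bind to a complex 5.9 kcal/mol below them, and from that complex the barriers here are counted. Keep basis-set superposition in mind: with a double-zeta basis, partners that sit close use each other's basis functions, so the complex and the saddle point both come out a few kcal/mol too low relative to the separated molecules. From B3LYP-D3(BJ)/def2-SVP to B3LYP-D3(BJ)/def2-TZVP this step's barrier goes from 7.3 kcal/mol to 8.0 kcal/mol: by +0.7 kcal/mol. Over 1,474 steps of the class, computed alike, that change has a median of +0.7 kcal/mol; its middle eight tenths run from +0.1 kcal/mol to +1.2 kcal/mol: this step lies inside that span. What to allow for on a next step of this class computed alike: 0.6 kcal/mol around the barrier at B3LYP-D3(BJ)/def2-SVP with the class's median added, as in eight of ten or more of these steps. For this step the sum is 8.0 kcal/mol and the barrier at B3LYP-D3(BJ)/def2-TZVP 8.0 kcal/mol: 0.0 kcal/mol apart, within the allowance; taken as it is, the barrier at B3LYP-D3(BJ)/def2-SVP misses that at B3LYP-D3(BJ)/def2-TZVP by 0.7 kcal/mol; this step is one of the 1,474 steps counted.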